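Which bonds have to be made and broken in `C[C:7]([C-:8](C#N)[N+:3](c1ccco1)=[CH2:6])=[O:2]>>C[C:7]1=[C:8](C#N)[N:3](c2ccco2)[CH2:6][O:2]1`? One bond forms, C6-O2, and it joins the methylene end on N3 to the oxygen of the acetyl group. C7-O2 drops to a single bond. N3-C6 drops to a single bond, and C8-C7 rises to a double bond. No atom leaves the molecule.

What does this do to the skeleton? On the left, N3 carries a formal plus charge and C8 a formal minus charge; on the right, both formal charges are gone. O2, C7, C8, N3 and C6 make up a ring of five atoms in the product. The cyano group stays on C8, the methyl group on C7 and the furan ring on N3. As drawn, from left to right, this step is a ring closure of an acyl azomethine ylide to a 4-oxazoline.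

Where do the structures come from? The saddle point between the two ends and the minima on both sides were optimised at B3LYP-D3(BJ)/def2-SVP, and every other level here is a single point on those structures. Three questions are open. What does each other level do to the barrier? How high is the barrier at each? What becomes of the reaction energy? The level is B3LYP-D3(BJ)/def2-SVP in the gas phase, the energies are given in electronic energy and a barrier is counted from the reactant at its lowest located minimum, unless something else is named.

The shifts come one level at a time, one name after another. For the level that shares the basis set of the geometry's own level, with B3LYP-D3(BJ)/def2-SVP as the reference, B3LYP/def2-SVP//B3LYP-D3(BJ)/def2-SVP moves the barrier, counted from the reactant at its lowest located minimum, by no more than 0.1 kcal/mol, in electronic energy in the gas phase: the two values count as about the same. Then the basis set is another one, and with B3LYP-D3(BJ)/def2-SVP as the reference, B3LYP/6-31G(d)//B3LYP-D3(BJ)/def2-SVP moves the barrier, counted from the reactant at its lowest located minimum, by no more than 0.5 kcal/mol, in electronic energy in the gas phase: the two values count as about the same (this shift includes the effect of dropping the dispersion correction). Keeping that basis set and taking another functional name, with B3LYP-D3(BJ)/def2-SVP as the reference, M06-2X/6-31G(d)//B3LYP-D3(BJ)/def2-SVP gives a barrier, counted from the reactant at its lowest located minimum, that is 1.1 kcal/mol higher, in electronic energy in the gas phase. Two levels remain, and they share one basis set. For the first of the pair, with B3LYP-D3(BJ)/def2-SVP as the reference, PBE0-D3(BJ)/def2-TZVP//B3LYP-D3(BJ)/def2-SVP gives a barrier, counted from the reactant at its lowest located minimum, that is 1.5 kcal/mol lower, in electronic energy in the gas phase. For the second, with B3LYP-D3(BJ)/def2-SVP as the reference, ωB97M-V/def2-TZVP//B3LYP-D3(BJ)/def2-SVP gives a barrier, counted from the reactant at its lowest located minimum, that is 1.6 kcal/mol lower, in electronic energy in the gas phase.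

How high is the barrier itself? The calculation gives a barrier of 3.9 kcal/mol at B3LYP-D3(BJ)/def2-SVP in the gas phase, in electronic energy, above the reactant at its lowest located minimum as the starting value. In the same order of levels, next stands a barrier of 3.8 kcal/mol at B3LYP/def2-SVP//B3LYP-D3(BJ)/def2-SVP in the gas phase, in electronic energy, above the reactant at its lowest located minimum. Then comes a barrier of 3.4 kcal/mol at B3LYP/6-31G(d)//B3LYP-D3(BJ)/def2-SVP in the gas phase, in electronic energy, above the reactant at its lowest located minimum. The third entry is a barrier of 5.0 kcal/mol at M06-2X/6-31G(d)//B3LYP-D3(BJ)/def2-SVP in the gas phase, in electronic energy, above the reactant at its lowest located minimum. The pair opens with a barrier of 2.4 kcal/mol at PBE0-D3(BJ)/def2-TZVP//B3LYP-D3(BJ)/def2-SVP in the gas phase, in electronic energy, above the reactant at its lowest located minimum. It closes with a barrier of 2.3 kcal/mol at ωB97M-V/def2-TZVP//B3LYP-D3(BJ)/def2-SVP in the gas phase, in electronic energy, above the reactant at its lowest located minimum.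

What separates the two ends of the step? The starting value here is a -11.6 kcal/mol reaction energy at B3LYP-D3(BJ)/def2-SVP in the gas phase, in electronic energy, between the reactant and the product, each at its lowest located minimum. Next stands a -12.5 kcal/mol reaction energy at B3LYP/def2-SVP//B3LYP-D3(BJ)/def2-SVP in the gas phase, in electronic energy, between the reactant and the product, each at its lowest located minimum. Then comes a -12.9 kcal/mol reaction energy at B3LYP/6-31G(d)//B3LYP-D3(BJ)/def2-SVP in the gas phase, in electronic energy, between the reactant and the product, each at its lowest located minimum. The third entry is a -17.4 kcal/mol reaction energy at M06-2X/6-31G(d)//B3LYP-D3(BJ)/def2-SVP in the gas phase, in electronic energy, between the reactant and the product, each at its lowest located minimum. The pair opens with a -16.3 kcal/mol reaction energy at PBE0-D3(BJ)/def2-TZVP//B3LYP-D3(BJ)/def2-SVP in the gas phase, in electronic energy, between the reactant and the product, each at its lowest located minimum. It closes with a -18.1 kcal/mol reaction energy at ωB97M-V/def2-TZVP//B3LYP-D3(BJ)/def2-SVP in the gas phase, in electronic energy, between the reactant and the product, each at its lowest located minimum.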